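As drawn, `C[C:9]([O:5][CH2:4][C:1](Oc1ccccc1)=[CH2:8])=[S:6]>>C[C:9](=[O:5])[S:6][CH2:8][C:1](Oc1ccccc1)=[CH2:4]` places a methyl group on C9 and a phenoxy group on C1. C9 is the thiocarbonyl carbon: it carries S6 by a double bond and O5 by a single bond, and O5 is joined to the methylene carbon C4. C4 is attached to C1, the central carbon of the allyl unit, whose other end is the terminal methylene carbon C8. The phenoxy group therefore stands next to both C4 and C8, and the methyl group stands next to both O5 and S6.

As drawn, from left to right, this step is a concerted [3,3] rearrangement of an O-allylic thiono compound to the S-allylic thiolo compound.

The new S6-C8 bond forms and the O5-C4 bond breaks. C9-O5 rises to a double bond and S6-C9 drops to a single bond. Likewise, C4-C1 rises to a double bond and C1-C8 drops to a single bond. The reacting atoms S6, C9, O5, C4, C1 and C8 form a ring of six atoms, with a chair shape at the saddle point.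

One would expect the exchange of a carbon-sulfur double bond and a carbon-oxygen single bond for a carbon-oxygen double bond and a carbon-sulfur single bond to drive the step. The forecaster expected a clearly downhill step because the carbonyl should be far stronger than the thiocarbonyl and the loss in the single bonds should be smaller. The forecaster reasoned that the step would be facile because the large, soft sulfur should form its new bond early and the weak thiocarbonyl should be easily disrupted.

For what comes next, unless something else is named, an energy here is an electronic energy at ωB97M-V/def2-TZVP on geometries from B3LYP-D3(BJ)/def2-SVP in the gas phase, and a barrier is counted from the reactant at its lowest located minimum. The calculation gives this step a barrier of 36.0 kcal/mol in electronic energy above the reactant at its lowest located minimum at ωB97M-V/def2-TZVP//B3LYP-D3(BJ)/def2-SVP in the gas phase. The blind forecast of 26.0 kcal/mol for the barrier in electronic energy above the reactant at its lowest located minimum at ωB97M-V/def2-TZVP//B3LYP-D3(BJ)/def2-SVP in the gas phase lies 10.0 kcal/mol under the calculated value.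

The same saddle point can be quoted by other numbers, all of them correct, and the choices behind them can be taken in turn. The count can start from another point: the minimum at the reactant end of the path is a starting point of its own. From that minimum the calculation reports a barrier of 35.1 kcal/mol in electronic energy above the minimum at the reactant end of the path at ωB97M-V/def2-TZVP//B3LYP-D3(BJ)/def2-SVP in the gas phase.

Next comes the level of theory, with the geometries left untouched. The barrier in electronic energy above the reactant at its lowest located minimum in the gas phase, always with the saddle point and the minima on both sides as optimised at B3LYP-D3(BJ)/def2-SVP, comes to 30.4 kcal/mol at B3LYP-D3(BJ)/def2-SVP, 29.8 kcal/mol at B3LYP/6-31G(d), 33.8 kcal/mol at PBE0-D3(BJ)/def2-SVP, 36.3 kcal/mol at ωB97X-D/def2-TZVP and 36.0 kcal/mol at ωB97M-V/def2-TZVP. Each level can also be held against the one that supplied the geometries. Going from B3LYP-D3(BJ)/def2-SVP to B3LYP/6-31G(d)//B3LYP-D3(BJ)/def2-SVP, in electronic energy in the gas phase, moves the barrier, counted from the reactant at its lowest located minimum, by 0.6 kcal/mol, which counts as about the same. Going from B3LYP-D3(BJ)/def2-SVP to PBE0-D3(BJ)/def2-SVP//B3LYP-D3(BJ)/def2-SVP, in electronic energy in the gas phase, raises the barrier, counted from the reactant at its lowest located minimum, by 3.4 kcal/mol. Going from B3LYP-D3(BJ)/def2-SVP to ωB97X-D/def2-TZVP//B3LYP-D3(BJ)/def2-SVP, in electronic energy in the gas phase, raises the barrier, counted from the reactant at its lowest located minimum, by 5.9 kcal/mol.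

The medium comes last, through two continuum models for each of two solvents. Going from the gas phase to a conductor-like polarizable continuum model of toluene at B3LYP-D3(BJ)/def2-SVP, in electronic energy, moves the barrier, counted from the reactant at its lowest located minimum, by 0.7 kcal/mol, which counts as about the same. Going from the gas phase to the SMD (solvation model based on density) continuum model of toluene at B3LYP-D3(BJ)/def2-SVP, in electronic energy, moves the barrier, counted from the reactant at its lowest located minimum, by 0.7 kcal/mol, which counts as about the same. Going from the gas phase to a conductor-like polarizable continuum model of acetonitrile at B3LYP-D3(BJ)/def2-SVP, in electronic energy, lowers the barrier, counted from the reactant at its lowest located minimum, by 1.5 kcal/mol. Going from the gas phase to the SMD (solvation model based on density) continuum model of acetonitrile at B3LYP-D3(BJ)/def2-SVP, in electronic energy, lowers the barrier, counted from the reactant at its lowest located minimum, by 1.4 kcal/mol.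

Where the step leads remains to be said. The path ends on a -15.9 kcal/mol reaction energy in electronic energy between the minima at the two ends of the path at ωB97M-V/def2-TZVP//B3LYP-D3(BJ)/def2-SVP in the gas phase. A second figure is a -14.2 kcal/mol reaction energy in electronic energy between the minima at the two ends of the path at B3LYP-D3(BJ)/def2-SVP in the gas phase. A third figure is a -14.2 kcal/mol reaction energy in electronic energy between the separate, relaxed molecules of the two sides at ωB97M-V/def2-TZVP//B3LYP-D3(BJ)/def2-SVP in the gas phase. The blind forecast of -17.0 kcal/mol for the reaction energy in electronic energy between the separate, relaxed molecules of the two sides at ωB97M-V/def2-TZVP//B3LYP-D3(BJ)/def2-SVP in the gas phase lies 2.8 kcal/mol under the calculated value.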